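`Fc1cc(F)cc(/[CH:5]=[S+:7]/[O-:9])c1.FC(F)(F)[C:1]#[CH:8]`

Notes to self, read the structures first. C5 carries one hydrogen and a phenyl ring with two fluorines, and it is doubly bonded to S7. S7 is positively charged and carries O9, which has the negative charge. In the other partner, C1 carries the trifluoromethyl group and C8 carries a hydrogen, and these two atoms share the triple bond. The whole step as drawn is `Fc1cc(F)cc(/[CH:5]=[S+:7]/[O-:9])c1.FC(F)(F)[C:1]#[CH:8]>>Fc1cc(F)cc([C@H:5]2[S:7][O:9][CH:8]=[C:1]2C(F)(F)F)c1`. As drawn, from left to right, this step is a 1,3-dipolar cycloaddition of a sulfine (a thiocarbonyl oxide) to an alkyne. C5-C1 and O9-C8 form. C5-S7 drops to a single bond and C1-C8 drops to a double bond. The product ring has five atoms: C5, S7, O9, C8 and C1.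

What would one guess from this alone? The forecaster reasoned that the difluorophenyl group on C5 and the trifluoromethyl group on C1 would each withdraw electrons. It reasoned that neither direction of electron demand would then be strongly favourable. The forecaster judged the dipole fairly stabilized and the alkyne a somewhat poor partner. The barrier should then stay clear of the low end. For the reaction energy, the forecaster reasoned that the weak sulfur-oxygen and carbon-sulfur single bonds of the ring would limit the payoff. It still expected the change of an alkyne pi bond into two sigma bonds to make the step clearly exothermic.

Now the convention for everything below: energies are given in electronic energy at ωB97M-V/def2-TZVP//B3LYP-D3(BJ)/def2-SVP in the gas phase, unless something else is named, and a barrier is counted from the separated molecules. The climb to the saddle point comes out as a 14.9 kcal/mol barrier in electronic energy above the separated molecules at ωB97M-V/def2-TZVP//B3LYP-D3(BJ)/def2-SVP in the gas phase. The blind forecast of 19.0 kcal/mol for the barrier in electronic energy above the separated molecules at ωB97M-V/def2-TZVP//B3LYP-D3(BJ)/def2-SVP in the gas phase lies 4.1 kcal/mol over the calculated value.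

That is one number for one saddle point, and the kind of energy can be changed step by step. Next on the ladder comes a 16.0 kcal/mol barrier in electronic energy with zero-point energy above the separated molecules at ωB97M-V/def2-TZVP//B3LYP-D3(BJ)/def2-SVP in the gas phase. For enthalpy there is a 15.5 kcal/mol barrier in enthalpy above the separated molecules at ωB97M-V/def2-TZVP//B3LYP-D3(BJ)/def2-SVP in the gas phase. Free energy brings in a 28.8 kcal/mol barrier in free energy (harmonic, 1 atm) above the separated molecules at ωB97M-V/def2-TZVP//B3LYP-D3(BJ)/def2-SVP in the gas phase. The Grimme treatment of the low modes gives a 29.8 kcal/mol barrier in free energy (low modes after Grimme, 1 atm) above the separated molecules at ωB97M-V/def2-TZVP//B3LYP-D3(BJ)/def2-SVP in the gas phase.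

The standard state of a free energy says at what pressure or concentration each molecule is counted, and for a dissolved species that is a fixed concentration on the molar scale in place of a fixed gas pressure. On the molar scale the harmonic treatment shows a 26.9 kcal/mol barrier in free energy (harmonic, 1 M) above the separated molecules at ωB97M-V/def2-TZVP//B3LYP-D3(BJ)/def2-SVP in the gas phase. The Grimme treatment on that scale shows a 27.9 kcal/mol barrier in free energy (low modes after Grimme, 1 M) above the separated molecules at ωB97M-V/def2-TZVP//B3LYP-D3(BJ)/def2-SVP in the gas phase.

Then the other question: where does the count start? A second starting point gives a 20.6 kcal/mol barrier in electronic energy above the complex of the two partners at ωB97M-V/def2-TZVP//B3LYP-D3(BJ)/def2-SVP in the gas phase. The free-energy count from there is a 23.9 kcal/mol barrier in free energy (harmonic, 1 atm) above the complex of the two partners at ωB97M-V/def2-TZVP//B3LYP-D3(BJ)/def2-SVP in the gas phase. Counted from the complex of the two partners the barrier in electronic energy at B3LYP-D3(BJ)/def2-SVP in the gas phase is 8.6 kcal/mol higher than counted from the separated molecules. Keep basis-set superposition in mind: with a double-zeta basis, partners that sit close use each other's basis functions, so the complex and the saddle point both come out a few kcal/mol too low relative to the separated molecules.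

Where does the step lead? The path ends with a -54.2 kcal/mol reaction energy in electronic energy between the minima at the two ends of the path at ωB97M-V/def2-TZVP//B3LYP-D3(BJ)/def2-SVP in the gas phase. The geometry level has a -62.0 kcal/mol reaction energy in electronic energy between the minima at the two ends of the path at B3LYP-D3(BJ)/def2-SVP in the gas phase. The two sides show a -59.9 kcal/mol reaction energy in electronic energy between the separate, relaxed molecules of the two sides at ωB97M-V/def2-TZVP//B3LYP-D3(BJ)/def2-SVP in the gas phase. The blind forecast of -29.0 kcal/mol for the reaction energy in electronic energy between the separate, relaxed molecules of the two sides at ωB97M-V/def2-TZVP//B3LYP-D3(BJ)/def2-SVP in the gas phase lies 30.9 kcal/mol over the calculated value.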